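One hydrogen is exchanged for one methyl group, and nothing else differs. In `C/[C:5](N)=[N:2]/[CH:7]=[CH:1]\C` the atom C7 carries a hydrogen; in `C/[C:5](N)=[N:2]/[C:7](C)=[CH:1]\C` it carries a methyl group. Where does C7 sit among the reacting atoms? It is joined to C1 on one side and to N2 on the other, and N2 is joined to C5. The chain C1, C7, N2, C5 closes into a ring of four atoms when the new bond C5-C1 forms, as `C/[C:5](N)=[N:2]/[CH:7]=[CH:1]\C>>C[C:5]1(N)[N:2]=[CH:7][CH:1]1C` shows for the hydrogen member. C7 itself takes no part in that new bond. It stands next to C1, one end of it, and it belongs to both C7-C1 and C7-N2. On the drawn structures C7-C1 drops to a single bond, C7-N2 rises to a double bond, and C5-N2 drops to a single bond.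

What has to be known? How high is the climb to the four-membered transition state in each case, and what does the methyl group on C7 do to it? How far has the ring closure come at the top? Where does the step end?

An energy means nothing until its convention is fixed: barriers are counted from the minimum at the reactant end of the path; unless something else is named they are given in electronic energy, in the gas phase, at ωB97M-V/def2-TZVP//B3LYP-D3(BJ)/def2-SVP. On the barrier, the calculation gives that going from the hydrogen member to the methyl member lowers the barrier in electronic energy above the minimum at the reactant end of the path at ωB97M-V/def2-TZVP//B3LYP-D3(BJ)/def2-SVP in the gas phase by 1.8 kcal/mol, from 57.4 kcal/mol to 55.6 kcal/mol.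

A sceptic then asks what each transition state looks like. The only bond that is new in the drawing is C5-C1, and one of its ends is the neighbour of the changed position. To speak of its progress a definition is needed: bond orders are Wiberg bond orders in the IAO basis, at B3LYP-D3(BJ)/def2-SVP. By that yardstick the calculation finds that the share of its change in bond order that C5-C1 has made at the transition state of the hydrogen member, 47%, and that at the transition state of the methyl member, 46%, are about the same. As for the place of the saddle point along the path, the transition state is central in both members.

Next, the end of the step. The products are `C[CH:1]1[CH:7]=[N:2][C:5]1(C)N` and `C[C:7]1=[N:2][C:5](C)(N)[CH:1]1C`, each a four-membered ring in which C7 is doubly bonded to N2. What does the ring cost relative to the open chain? According to the calculation, the reaction energy in electronic energy between the minima at the two ends of the path at ωB97M-V/def2-TZVP//B3LYP-D3(BJ)/def2-SVP in the gas phase for the methyl member, 13.7 kcal/mol, is lower than that for the hydrogen member, 17.3 kcal/mol.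

One check remains: what does the climb come to when the energies are taken from the same method that supplied the geometries? There the calculation gives a barrier of 56.9 kcal/mol in electronic energy above the minimum at the reactant end of the path at B3LYP-D3(BJ)/def2-SVP in the gas phase for the hydrogen member. Its counterpart is a barrier of 54.7 kcal/mol in electronic energy above the minimum at the reactant end of the path at B3LYP-D3(BJ)/def2-SVP in the gas phase for the methyl member.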